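The forecaster had the two structures, the bonds that change, the level and the medium, and no number from the calculation. The step as drawn is `CN(C)C(=O)[c:5]1[cH:3][cH:11][c:2]([O:4][CH2:12][CH:1]=[CH2:6])[cH:13][cH:10]1>>CN(C)C(=O)[C:5]1=[CH:3][C@H:11]([CH2:6][CH:1]=[CH2:12])[C:2](=[O:4])[CH:13]=[CH:10]1`. As drawn, from left to right, this step is a Claisen-type [3,3]-sigmatropic rearrangement of an allyl vinyl or allyl aryl ether, sulfide or amine.

In the reactant, O4 joins the ring carbon C2 to the methylene carbon C12, and C12 carries C1, which is double-bonded to the terminal carbon C6. C11 is a ring neighbour of C2, and the dimethylamide group sits on C5, across the ring from C2. C11-C6 forms and O4-C12 breaks. The new bond links C6 to C11, so C11, C2, O4, C12, C1 and C6 make a ring of six atoms at the transition state. C2-O4 rises to a double bond, and C12-C1 rises to a double bond as well, while C1-C6 drops to a single bond. In the product, O4 is a carbonyl oxygen on C2, and C11 carries one hydrogen and the allyl group through C6.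

The forecaster reasoned that dearomatization of the ring would largely set the barrier. It reasoned that the dimethylamide group should make C11 a poorer nucleophile toward C6 and raise the barrier a little. The forecaster assumed that the gas phase would give a somewhat charge-separated transition state no polar stabilization. From these arguments the forecaster inferred one figure for the electronic barrier. The forecaster pictured a slightly dissociative saddle point with O4-C12 stretched past a normal single bond. It reasoned that C11-C6 should still be long because C11 must pyramidalize out of the ring plane. The forecaster assumed a partial transfer of bond order on both sides. It concluded that the transition state would be central.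

The optimised saddle point has a single imaginary frequency of 371i cm-1. The calculation starts the breaking bond with O4-C12 measuring 1.42 Å at the reactant end of the path. The optimised structure then has O4-C12 measuring 2.14 Å at the transition state, and the forecast of 1.96 Å for O4-C12 was 0.18 Å too short. On the forming side the geometry has C11-C6 measuring 2.21 Å, and the forecast of 2.22 Å for C11-C6 was 0.01 Å too long, which counts as a hit. The path ends with C11-C6 measuring 1.57 Å at the product end of the path.

How far have the two bonds come? Here the charges are IAO charges and the bond orders are of Wiberg's kind, in the IAO basis, at B3LYP-D3(BJ)/def2-SVP. The computed structure carries a C11-C6 bond order of 0.36 at the transition state and an O4-C12 bond order of 0.28. C11-C6 stands at 38% of its change in bond order, and O4-C12 stands at 70% of its change in bond order. On average the two forming and breaking bonds stand at 54% of their change in bond order. Alongside this stands a synchronicity of 0.71 at the transition state. The blind forecast that the transition state would be central holds: the saddle point is central. At the transition state, O4-C12 is further along than C11-C6. Along the path the bonds change in one stage. In the motion across the saddle point, of the stretching of the two forming and breaking bonds in the imaginary mode, C11-C6 makes up 51%.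

The remaining framework shows the same transfer in its bond orders. The three-carbon chain has a C12-C1 bond order of 1.52 at the transition state and a C1-C6 bond order of 1.42, and the oxygen end has a C2-O4 bond order of 1.46. Within the carbon ring stand a C11-C2 bond order of 1.17, a C11-C3 bond order of 1.27 and a C3-C5 bond order of 1.53. Among the charges, the calculation sets a charge of -0.33 e on O4 at the reactant end of the path beside a charge of -0.45 e on O4 at the transition state. For the methylene carbon it has a charge of -0.04 e on C12 at the reactant end of the path and a charge of -0.15 e on C12 at the transition state.

What remains is the energy of the step. For what follows, unless something else is named, an energy here is an electronic energy at ωB97M-V/def2-TZVP on geometries from B3LYP-D3(BJ)/def2-SVP in the gas phase and a barrier is counted from the minimum at the reactant end of the path. The calculation assigns the step a reaction energy that comes to 10.7 kcal/mol in electronic energy between the minima at the two ends of the path at ωB97M-V/def2-TZVP//B3LYP-D3(BJ)/def2-SVP in the gas phase. For the climb itself, on the geometries optimised at B3LYP-D3(BJ)/def2-SVP, the saddle point's and those of the minima on both sides, the barrier in electronic energy above the minimum at the reactant end of the path in the gas phase comes to 34.0 kcal/mol at B3LYP-D3(BJ)/def2-SVP, 39.7 kcal/mol at M06-2X/6-311+G(d,p), 35.4 kcal/mol at PBE0-D3(BJ)/def2-TZVP, 41.9 kcal/mol at ωB97X-D/def2-SVP and 39.8 kcal/mol at ωB97M-V/def2-TZVP. The blind forecast of 33.0 kcal/mol for the barrier in electronic energy above the minimum at the reactant end of the path at ωB97M-V/def2-TZVP//B3LYP-D3(BJ)/def2-SVP in the gas phase was 6.8 kcal/mol too low.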